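I start with what is drawn. One partner is `[CH:2]#[N+:3][O-:4]`: three heavy atoms in a row, C2 carrying a hydrogen, N3 with a formal positive charge, O4 with a formal negative charge. The other is `CC(C)OC(=O)[CH:8]=[CH2:5]`. Its alkene has two unlike ends. C5 is a plain methylene end. C8 carries one hydrogen and the carbonyl carbon of the isopropyl ester group.

Now the product, `CC(C)OC(=O)[C@H:8]1[O:4][N:3]=[CH:2][CH2:5]1`. It holds a ring made of C2, N3, O4, C8 and C5. I read the changes off. C2-C5 forms. O4-C8 forms. C2-N3 is drawn triple on the left and drops to a double bond. C5-C8 is drawn double and drops to a single bond. The ester group stays on C8, which now sits next to the ring oxygen. At the transition state the reacting atoms form a ring of five atoms, and the ester carbonyl group is s-cis to the reacting C5-C8 double bond.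

My questions are plain. Where along the path does the transition state lie? How high is it? Do the two new bonds come in at one pace, or does one trail the other?

I need two conventions in place. On wording, by bond order is meant the Wiberg bond order in the IAO basis. On energies, what follows is electronic energy at B3LYP-D3(BJ)/def2-SVP in the gas phase wherever nothing else is named, with each barrier counted from the complex of the two partners.

I walk the path from the reactant end. I stop where the two carbon ends, C2 and C5, and the oxygen with its carbon, O4 and C8, can be read side by side, and there I look at both gaps and at the energy. The calculation finds that at 26% of the stretch of the path in which the bonds change the electronic energy at B3LYP-D3(BJ)/def2-SVP in the gas phase is 12.1 kcal/mol above the complex of the two partners, with C2-C5 at 2.20 Å (bond order 0.27), O4-C8 at 2.48 Å (0.15).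

Next, the top itself. Where is it? According to the computed path, the transition state lies at 30% of the stretch of the path in which the bonds change. By the same measure, judged by how far the bond changes have come, the transition state is early.

How high is that top? The path's own level gives a barrier in electronic energy above the complex of the two partners at B3LYP-D3(BJ)/def2-SVP in the gas phase that comes to 12.3 kcal/mol. A single-point energy on the same geometry gives a barrier in electronic energy above the complex of the two partners at ωB97M-V/def2-TZVP//B3LYP-D3(BJ)/def2-SVP in the gas phase that comes to 15.1 kcal/mol.

I move on to the product end. What I look at there is the ring: the carbon-carbon link on one side, the oxygen-carbon link on the other, and the energy against the starting complex. In the calculation, at 97% of the stretch of the path in which the bonds change the electronic energy at B3LYP-D3(BJ)/def2-SVP in the gas phase is 28.5 kcal/mol below the complex of the two partners, with C2-C5 at 1.52 Å (bond order 0.99), O4-C8 at 1.64 Å (0.81).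

One question is left, the pacing of the two new bonds. I want a marker for each. For the carbon pair, C2-C5 is half changed at 40% of the stretch of the path in which the bonds change. For the oxygen and its carbon, O4-C8 is half changed at 59% of that stretch. Does the change come in separate phases? The computed profile says that along the path the bonds change in one stage. As for the sequence, along the path O4-C8 lags behind C2-C5.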